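`N#Cc1ccc([N:2]=[N+:3]=[N-:4])cc1.C[C:7]([N+](=O)[O-])=[CH2:6]`

Let us start with what stands around the reacting atoms. On the azide, N2 carries a benzene ring, and that ring has a cyano group at the position opposite N2. On the alkene, C7 carries a methyl group and a nitro group, while its partner C6 is a bare methylene end. Here is the step as we draw it: `N#Cc1ccc([N:2]=[N+:3]=[N-:4])cc1.C[C:7]([N+](=O)[O-])=[CH2:6]>>C[C@:7]1([N+](=O)[O-])[N:2](c2ccc(C#N)cc2)[N:3]=[N:4][CH2:6]1`. In the product N2 is bonded to C7 and N4 to C6, so a ring of five atoms closes, with the methyl and nitro groups both still on C7. N2-C7 and N4-C6 are the new bonds, C7-C6 drops to a single bond, and N2-N3 drops to a single bond too. As drawn, from left to right, this step is a 1,3-dipolar cycloaddition of an azide to an alkene.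

How high is the saddle point between these two ends? And when one of us writes "the barrier" on the board, which number is that, and in which kind of energy is it counted? We fix our convention here: the level is ωB97M-V/def2-TZVP//B3LYP-D3(BJ)/def2-SVP in the gas phase and the energies are given in electronic energy, unless something else is named; a barrier is counted from the separated molecules. On that footing the calculation finds an 18.1 kcal/mol barrier in electronic energy above the separated molecules at ωB97M-V/def2-TZVP//B3LYP-D3(BJ)/def2-SVP in the gas phase.

Now we keep the saddle point where it is and go through the kinds of energy, one at a time. With zero-point energy included, the step shows a 19.1 kcal/mol barrier in electronic energy with zero-point energy above the separated molecules at ωB97M-V/def2-TZVP//B3LYP-D3(BJ)/def2-SVP in the gas phase. Enthalpy is the next entry on the board, and here we write an 18.6 kcal/mol barrier in enthalpy above the separated molecules at ωB97M-V/def2-TZVP//B3LYP-D3(BJ)/def2-SVP in the gas phase.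

The free energy of activation is the free energy it takes to bring the separated molecules, each in a chosen standard state, to the saddle point at a given temperature. With every vibration treated as harmonic, that quantity appears as a 32.5 kcal/mol barrier in free energy (harmonic, 1 atm) above the separated molecules at ωB97M-V/def2-TZVP//B3LYP-D3(BJ)/def2-SVP in the gas phase. Handling the low modes after Grimme, we write a 33.1 kcal/mol barrier in free energy (low modes after Grimme, 1 atm) above the separated molecules at ωB97M-V/def2-TZVP//B3LYP-D3(BJ)/def2-SVP in the gas phase. The harmonic treatment on the molar scale gives a 30.6 kcal/mol barrier in free energy (harmonic, 1 M) above the separated molecules at ωB97M-V/def2-TZVP//B3LYP-D3(BJ)/def2-SVP in the gas phase. The Grimme treatment on the molar scale gives a 31.2 kcal/mol barrier in free energy (low modes after Grimme, 1 M) above the separated molecules at ωB97M-V/def2-TZVP//B3LYP-D3(BJ)/def2-SVP in the gas phase. Each of these entries belongs to one and the same saddle point.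

Where does the step lead? It ends at the ring `C[C@@]1([N+](=O)[O-])CN=NN1c1ccc(C#N)cc1`. The step has a reaction energy in electronic energy between the minima at the two ends of the path at B3LYP-D3(BJ)/def2-SVP in the gas phase that comes to -19.1 kcal/mol. The path shows a reaction energy in electronic energy between the minima at the two ends of the path at ωB97M-V/def2-TZVP//B3LYP-D3(BJ)/def2-SVP in the gas phase that comes to -23.8 kcal/mol.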